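`CC(C)[C@@]1(C)C[C@@:4]2(C)[N:9]=[CH:1][C@@H:3]1[N:6]=[N:2]2`

Walk round the reacting atoms with me and read the drawing. C4 carries a methyl group and a methylene group, and it is bonded to both N2 and N9. C3 carries a hydrogen, and next to it stands a quaternary carbon with a methyl group and an isopropyl group; that carbon is joined through the methylene group back to C4. C1 carries a hydrogen as well and sits between N9 and C3, double-bonded to N9. N2 and N6 carry no substituent at all: they are double-bonded to each other, and they span C4 and C3 as a bridge of their own.

Here is the step as drawn: `CC(C)[C@@]1(C)C[C@@:4]2(C)[N:9]=[CH:1][C@@H:3]1[N:6]=[N:2]2>>CC(C)[C@@]1(C)C[C:4](C)=[N:9][CH:1]=[CH:3]1.[N:6]#[N:2]`. As drawn, from left to right, this step is a retro-Diels-Alder loss of dinitrogen from the bicyclic adduct of an azine and an alkene.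

Now set the two sides against each other. C4-N2 breaks and N6-C3 breaks, and N2 and N6 leave as dinitrogen, where N2-N6 is a triple bond. In the ring that stays, C4-N9 rises to a double bond, C3-C1 rises to a double bond, and C1-N9 drops to a single bond.

You need two conventions for the path. Here, energies are given in electronic energy at B3LYP-D3(BJ)/def2-SVP in the gas phase, unless something else is named, and a barrier is counted from the minimum at the reactant end of the path. Likewise, charges are IAO charges and bond orders are Wiberg bond orders in the IAO basis.

Keep your eye on the two breaking bonds, C4-N2 and N6-C3. Where on the path does the transition state lie? The transition state comes at 25% of the stretch of the path in which the bonds change. Now look at C4-N2 and N6-C3 at that spot: at 25% of the stretch of the path in which the bonds change the electronic energy at B3LYP-D3(BJ)/def2-SVP in the gas phase is 6.9 kcal/mol above the minimum at the reactant end of the path, with C4-N2 at 1.80 Å (bond order 0.57), N6-C3 at 1.85 Å (0.57). As the height of the climb, the calculation gives a barrier in electronic energy above the minimum at the reactant end of the path at B3LYP-D3(BJ)/def2-SVP in the gas phase that comes to 6.9 kcal/mol. Right beside it stands a barrier in electronic energy above the minimum at the reactant end of the path at ωB97M-V/def2-TZVP//B3LYP-D3(BJ)/def2-SVP in the gas phase that comes to 10.3 kcal/mol.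

How far have the two breaking bonds come in bond order at the transition state? The two breaking bonds have made 38% of their change in bond order at the transition state, on average: by that measure (under 40% early, over 60% late) it is early; where it lies on the way, in per cent of the stretch, is another measure.

And you will want to ask about their order: do C4-N2 and N6-C3 change one after the other, or in the same motion? Along the path N6-C3 and C4-N2 change together. The path has a single stage.

Read C4-N2 and N6-C3 again: at 97% of the stretch of the path in which the bonds change the electronic energy at B3LYP-D3(BJ)/def2-SVP in the gas phase is 21.0 kcal/mol below the minimum at the reactant end of the path, with C4-N2 at 2.48 Å (bond order 0.05), N6-C3 at 2.53 Å (0.05). The point at 97% of that stretch is not the path's end: its energy stands 16.1 kcal/mol above the minimum at the product end of the path. For the whole step, the calculation arrives at a reaction energy in electronic energy between the minima at the two ends of the path at B3LYP-D3(BJ)/def2-SVP in the gas phase that comes to -37.1 kcal/mol.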